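`C[C:1](=[O:6])[O:2][CH2:9][CH2:3]c1ncco1>>C[C:1]([OH:6])=[O:2].c1coc([CH:3]=[CH2:9])n1`

`C[C:1](=[O:6])[O:2][CH2:9][CH2:3]c1ccco1>>C[C:1]([OH:6])=[O:2].c1coc([CH:3]=[CH2:9])c1`

One class holds both reactions shown: taken from left to right as drawn, either one is an ester pyrolysis (syn elimination of an acid from a carboxylic or carbonic ester).

The oxazol-2-yl member and the 2-furyl member share one acetate ester unit and one set of reacting atoms: C1 and O6 form the carbonyl group, O2 links C1 to the methylene carbon C9, and C9 is bonded to C3, which carries H3. The left-hand side of each reaction holds a single molecule, the ester; the right-hand side holds two, acetic acid and a ring bearing a vinyl group. The bonds H3-C3 and C9-O2 are gone, and H3-O6 is the new bond. C3-C9 rises to a double bond, O2-C1 rises to a double bond, and C1-O6 drops to a single bond. The one group changed is the five-membered ring on C3. In the oxazol-2-yl member, the ring carbon bonded to C3 has the ring oxygen and the ring nitrogen as neighbours; in the 2-furyl member, it has the ring oxygen and a ring carbon. This ring sits directly on C3 on both sides: in the ester on a saturated carbon that holds H3, in the product on a vinyl carbon. Acetic acid holds no atom of the ring.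

Which member has the lower, that is the more negative, reaction energy is said only for differences above 1.0 kcal/mol; the same structures, those optimised in the gas phase, are used in both media; one definition serves both members: right-hand side less left-hand side, taken between the separate, relaxed molecules of the two sides; the four reaction energies are electronic energies, computed at B3LYP-D3(BJ)/def2-SVP.

In the gas phase, 17.4 kcal/mol is computed as the reaction energy of the oxazol-2-yl member, 16.2 kcal/mol as that of the 2-furyl member; the two differ by 1.2 kcal/mol, with the 2-furyl member the lower.

The reaction energies in a conductor-like polarizable continuum model of acetonitrile are 14.8 kcal/mol (the oxazol-2-yl member) and 13.5 kcal/mol (the 2-furyl member): a difference of 1.3 kcal/mol, and the 2-furyl member lies lower.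

The 2-furyl member's reaction energy less the oxazol-2-yl member's equals the energy of an exchange on paper, in which the 2-furyl member's reaction runs forwards and the oxazol-2-yl member's backwards.

Putting the conductor-like model of acetonitrile in place of the gas phase shifts the oxazol-2-yl member's reaction energy by -2.6 kcal/mol and the 2-furyl member's by -2.7 kcal/mol; that takes the difference from -1.2 kcal/mol to -1.3 kcal/mol: a change of 0.1 kcal/mol.

From 220 reactions of this class 204 pairs were formed and counted: signs aside, the median is 2.9 kcal/mol for a reaction energy's shift and 0.4 kcal/mol for a difference's change, and 0.7 kcal/mol bounds the change in eight pairs out of ten; ranking is possible in the gas phase for 128 pairs: in the conductor-like model of acetonitrile the ranking comes out the same in 115, opposite in none, too close to call in 13; this pair is one of the pairs counted for the class.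

Looking ahead to the next pair of this class, the difference in the conductor-like model of acetonitrile can be put equal to the one in the gas phase, a rule that is off by 0.7 kcal/mol or less eight times out of ten; the ranking is kept in 115 of 128 ranked pairs; single reaction energies are shifted at least twice as much, 2.9 kcal/mol against 0.4 kcal/mol in the median; agreement between the two settings is counted; the accuracy of the continuum model is a separate matter.

Held against that rule, this pair's difference changes by 0.1 kcal/mol, within the rule's 0.7 kcal/mol; the 2-furyl member stays the lower member, in the gas phase and in the conductor-like model of acetonitrile.

How often such an estimate holds was counted on some computed cases of the class; for further cases it may hold less often.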